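Question: for the shift of the isopropyl group from nitrogen to the terminal oxygen in `C=[N+](O[O-])C(C)C`, how does the computed barrier differ from one level of theory to another when the structures are kept as they were optimised?

Answer. Start with the labelled reactant, `C[CH:8](C)[N+:9](O[O-:7])=[CH2:2]`. N9 carries a formal positive charge and three neighbours: the methylene carbon C2, joined to it by a double bond, the secondary carbon C8, and an oxygen. C8 bears two methyl groups and one hydrogen. The oxygen on N9 is joined to a second oxygen, O7, which is terminal and carries the formal negative charge. In the product, `C[CH:8](C)[O:7]O[N:9]=[CH2:2]`, the isopropyl carbon sits on O7, the oxygen-oxygen link is still there, N9 keeps its double bond to C2, and no formal charges remain. Two bonds are therefore at stake. C8-O7 forms. C8-N9 breaks. The whole event is one step in which the alkyl group passes from the nitrogen to the end of the peroxide unit.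

The saddle point and the minima on both sides of it were optimised at B3LYP-D3(BJ)/def2-SVP in the gas phase; the other levels are single points on those structures. What is open is this: how high is the barrier at the level of the optimisation, what do the two other levels give for it, which way does each shift go, and what is the part of the dispersion term?

One convention comes ahead of the energies: unless something else is named, an energy here is an electronic energy at B3LYP-D3(BJ)/def2-SVP in the gas phase, and a barrier is counted from the minimum at the reactant end of the path. For the migration of C8, keeping the structures of the saddle point and of the minima on both sides as B3LYP-D3(BJ)/def2-SVP gave them, the barrier in electronic energy above the minimum at the reactant end of the path in the gas phase is 31.8 kcal/mol at B3LYP-D3(BJ)/def2-SVP, 31.4 kcal/mol at B3LYP/def2-SVP and 34.8 kcal/mol at M06-2X/def2-TZVP.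

The reaction energies are taken in the same order of levels. The level of the optimisation yields a -36.1 kcal/mol reaction energy in electronic energy between the minima at the two ends of the path at B3LYP-D3(BJ)/def2-SVP in the gas phase. Leaving the dispersion term out, one obtains a -38.2 kcal/mol reaction energy in electronic energy between the minima at the two ends of the path at B3LYP/def2-SVP//B3LYP-D3(BJ)/def2-SVP in the gas phase. The third level returns a -40.7 kcal/mol reaction energy in electronic energy between the minima at the two ends of the path at M06-2X/def2-TZVP//B3LYP-D3(BJ)/def2-SVP in the gas phase.

Now the shifts of the barrier. As for the dispersion term, at B3LYP-D3(BJ)/def2-SVP, in electronic energy, the D3(BJ) dispersion term moves the barrier, counted from the minimum at the reactant end of the path, by 0.4 kcal/mol, which counts as about the same. As for the third level, set against B3LYP-D3(BJ)/def2-SVP, M06-2X/def2-TZVP//B3LYP-D3(BJ)/def2-SVP raises the barrier, counted from the minimum at the reactant end of the path, by 2.9 kcal/mol, both in electronic energy in the gas phase.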